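`N#C[c:9]1[cH:7][cH:3]o[cH:2]1.c1coc([CH:1]=[S:5])n1`

Six atoms make up the ring in which the bonds change: C2, C9, C7 and C3 of `N#C[c:9]1[cH:7][cH:3]o[cH:2]1`, and C1 and S5 of `c1coc([CH:1]=[S:5])n1`. In the furan ring an oxygen links C2 and C3, the cyano group stands on C9, and C2 is the ring carbon beside C9. C1 carries the oxazole ring and is joined to S5.

What can these two molecules make of each other? The drawn products show two ways of pairing the ends. In one pairing, C3-C1 and C2-S5 form, as in the reaction `N#C[c:9]1[cH:7][cH:3]o[cH:2]1.c1coc([CH:1]=[S:5])n1>>N#C[C:9]1=[CH:7][C@@H:3]2O[C@H:2]1[S:5][C@@H:1]2c1ncco1`. In the other pairing, C2-C1 and C3-S5 form, as in `N#C[c:9]1[cH:7][cH:3]o[cH:2]1.c1coc([CH:1]=[S:5])n1>>N#C[C:9]1=[CH:7][C@@H:3]2O[C@H:2]1[C@@H:1](c1ncco1)[S:5]2`. Either way, C7-C9 rises to a double bond, while C3-C7, C9-C2 and C1-S5 each drop to a single bond.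

Each pairing comes as an endo and an exo path, and four names result. The endo sulfur near inner substituent path leads to `N#CC1=C[C@@H]2O[C@H]1S[C@@H]2c1ncco1`. The exo sulfur opposite inner substituent path leads to `N#CC1=C[C@@H]2O[C@H]1[C@@H](c1ncco1)S2`. The endo sulfur opposite inner substituent path leads to `N#CC1=C[C@@H]2O[C@H]1[C@H](c1ncco1)S2`. The exo sulfur near inner substituent path leads to `N#CC1=C[C@H]2O[C@@H]1S[C@@H]2c1ncco1`. Two questions stand open. How far have the new bonds come at each transition state? And how high is each barrier?

The new bonds come up for inspection now, and charges are IAO charges and bond orders are Wiberg bond orders in the IAO basis, at B3LYP-D3(BJ)/def2-SVP. Take the four paths in turn. The two forming bonds have made 50% of their change in bond order on average at the transition state of the endo sulfur near inner substituent path; the optimised structure shows a synchronicity of 0.90 at the transition state of the endo sulfur near inner substituent path. The two forming bonds have made 48% of their change in bond order on average at the transition state of the exo sulfur opposite inner substituent path; its structure has a synchronicity of 0.95 at the transition state of the exo sulfur opposite inner substituent path. The two forming bonds have made 48% of their change in bond order on average at the transition state of the endo sulfur opposite inner substituent path; here the structure shows a synchronicity of 0.97 at the transition state of the endo sulfur opposite inner substituent path. The two forming bonds have made 50% of their change in bond order on average at the transition state of the exo sulfur near inner substituent path; the last structure of the four has a synchronicity of 0.92 at the transition state of the exo sulfur near inner substituent path.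

How high is each barrier, then? Unless something else is named, an energy here is an electronic energy at ωB97M-V/def2-TZVP on geometries from B3LYP-D3(BJ)/def2-SVP in the gas phase and a barrier is counted from the separated molecules. The calculation gives a barrier on the endo sulfur near inner substituent path of 8.6 kcal/mol in electronic energy above the separated molecules at ωB97M-V/def2-TZVP//B3LYP-D3(BJ)/def2-SVP in the gas phase. Next comes a barrier on the exo sulfur opposite inner substituent path of 8.9 kcal/mol in electronic energy above the separated molecules at ωB97M-V/def2-TZVP//B3LYP-D3(BJ)/def2-SVP in the gas phase. The other endo path has a barrier on the endo sulfur opposite inner substituent path of 7.6 kcal/mol in electronic energy above the separated molecules at ωB97M-V/def2-TZVP//B3LYP-D3(BJ)/def2-SVP in the gas phase. The other exo path has a barrier on the exo sulfur near inner substituent path of 9.4 kcal/mol in electronic energy above the separated molecules at ωB97M-V/def2-TZVP//B3LYP-D3(BJ)/def2-SVP in the gas phase.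

Do the two endo paths stand apart? The barrier in electronic energy above the separated molecules at ωB97M-V/def2-TZVP//B3LYP-D3(BJ)/def2-SVP in the gas phase of the endo sulfur near inner substituent path and that of the endo sulfur opposite inner substituent path lie 0.9 kcal/mol apart, which counts as about the same. In the calculation, the endo sulfur opposite inner substituent path and the endo sulfur near inner substituent path lie too close to name a winner.

And how do the exo paths stand beside the endo sulfur opposite inner substituent path? The barrier in electronic energy above the separated molecules at ωB97M-V/def2-TZVP//B3LYP-D3(BJ)/def2-SVP in the gas phase on the exo sulfur opposite inner substituent path, 8.9 kcal/mol, is higher than that on the endo sulfur opposite inner substituent path, 7.6 kcal/mol. For the remaining exo path, from the exo sulfur near inner substituent path to the endo sulfur opposite inner substituent path the barrier in electronic energy above the separated molecules at ωB97M-V/def2-TZVP//B3LYP-D3(BJ)/def2-SVP in the gas phase goes down by 1.8 kcal/mol, from 9.4 kcal/mol to 7.6 kcal/mol. What of the two exo paths side by side? The barrier in electronic energy above the separated molecules at ωB97M-V/def2-TZVP//B3LYP-D3(BJ)/def2-SVP in the gas phase on the exo sulfur near inner substituent path, 9.4 kcal/mol, and that on the exo sulfur opposite inner substituent path, 8.9 kcal/mol, are about the same. Across all four paths the calculation has a range of 1.8 kcal/mol between the lowest and the highest value of the barrier in electronic energy above the separated molecules at ωB97M-V/def2-TZVP//B3LYP-D3(BJ)/def2-SVP in the gas phase in the series.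

Where along the path do the saddle points stand? The transition state is central in all four paths. Within one of them, which new bond has come further? At the transition state of the endo sulfur opposite inner substituent path, C2-C1 and C3-S5 are about equally far along.

What charge do the two atoms of the former carbon-sulfur double bond carry? Look at C1 on the two near paths, which show a charge of -0.27 e on C1 at the transition state of the endo sulfur near inner substituent path and a charge of -0.27 e on C1 at the transition state of the exo sulfur near inner substituent path. The two opposite paths show a charge of -0.26 e on C1 at the transition state of the exo sulfur opposite inner substituent path and a charge of -0.26 e on C1 at the transition state of the endo sulfur opposite inner substituent path. For S5, the near paths have a charge of -0.01 e on S5 at the transition state of the endo sulfur near inner substituent path and a charge of -0.02 e on S5 at the transition state of the exo sulfur near inner substituent path. The opposite paths have a charge of -0.05 e on S5 at the transition state of the exo sulfur opposite inner substituent path and a charge of -0.04 e on S5 at the transition state of the endo sulfur opposite inner substituent path.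

What reaction energy comes with each of the four products? The calculation lists them in rising order of the reaction energy in electronic energy between the separate, relaxed molecules of the two sides at ωB97M-V/def2-TZVP//B3LYP-D3(BJ)/def2-SVP in the gas phase: the endo sulfur opposite inner substituent path, -14.7 kcal/mol, and the endo sulfur near inner substituent path, -14.6 kcal/mol, and the exo sulfur opposite inner substituent path, -14.4 kcal/mol, and the exo sulfur near inner substituent path, -13.7 kcal/mol, about the same.

One question remains: what do the same paths show at the level of the geometries? There the calculation has a barrier on the endo sulfur near inner substituent path of 6.9 kcal/mol in electronic energy above the separated molecules at B3LYP-D3(BJ)/def2-SVP in the gas phase. Beside it stands a barrier on the exo sulfur opposite inner substituent path of 7.2 kcal/mol in electronic energy above the separated molecules at B3LYP-D3(BJ)/def2-SVP in the gas phase. The other endo path comes to a barrier on the endo sulfur opposite inner substituent path of 5.6 kcal/mol in electronic energy above the separated molecules at B3LYP-D3(BJ)/def2-SVP in the gas phase. The other exo path comes to a barrier on the exo sulfur near inner substituent path of 7.8 kcal/mol in electronic energy above the separated molecules at B3LYP-D3(BJ)/def2-SVP in the gas phase.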